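The question is how the step `C[n:3]1[cH:9][c:4](O)o[c:5]1=O>>C/[N:3]=[CH:9]/[C@@:4]1(O)O[C:5]1=O` runs along its path, how high its barrier stands and where its transition state lies.

The bond to be made is C5-C4, and the bond to be broken is N3-C5. In the drawn product, N3-C9 is a double bond and C4-C9 is a single bond. The reactant `C[n:3]1[cH:9][c:4](O)o[c:5]1=O` is a ring of five atoms: N3, C9, C4, the ring oxygen and C5. N3 carries the methyl group, C9 carries one hydrogen, C4 carries the hydroxy group and C5 carries the carbonyl oxygen. The ring oxygen links C4 and C5, and N3 links C5 and C9. C4 and C5 share the ring oxygen as a neighbour, so a bond between them closes a ring of three atoms. The product `C/[N:3]=[CH:9]/[C@@:4]1(O)O[C:5]1=O` has exactly that ring, made of C4, C5 and the ring oxygen. Loss of N3-C5 opens the ring of five. C9 stays on C4, outside the new ring, and N3 stays on C9, with its methyl group. The methyl group, the hydroxy group and the carbonyl oxygen are spectators in the drawing: none of their bonds changes. At the transition state, the reacting atoms N3, C9, C4 and C5 form a ring of four atoms.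

In what comes now, barriers are counted from the minimum at the reactant end of the path; unless something else is named they are given in electronic energy, in the gas phase, at B3LYP-D3(BJ)/def2-SVP. Likewise, bond orders are Wiberg bond orders in the IAO basis. Along the path the bonds change in one stage.

The atoms to watch on the way up are N3, C5 and C4: 25% into the stretch of the path in which the bonds change, the electronic energy at B3LYP-D3(BJ)/def2-SVP in the gas phase stands at 51.4 kcal/mol above the minimum at the reactant end of the path; C5-C4 is 2.12 Å long (bond order 0.02), N3-C5 is 1.63 Å long (0.86).

Where does the transition state lie? The transition state lies at 63% of the stretch of the path in which the bonds change, and judged by how far the bond changes have come, the transition state is central.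

How high does that saddle point stand? The climb to it comes out as an 88.0 kcal/mol barrier in electronic energy above the minimum at the reactant end of the path at B3LYP-D3(BJ)/def2-SVP in the gas phase. Beside it stands an 88.1 kcal/mol barrier in electronic energy above the minimum at the reactant end of the path at ωB97M-V/def2-TZVP//B3LYP-D3(BJ)/def2-SVP in the gas phase.

Beyond the saddle point, the bonds to look at are once again C5-C4 and N3-C5: 97% into the stretch of the path in which the bonds change, the electronic energy at B3LYP-D3(BJ)/def2-SVP in the gas phase stands at 67.5 kcal/mol above the minimum at the reactant end of the path; C5-C4 is 1.54 Å long (bond order 0.83), N3-C5 is 2.28 Å long (0.08). At 97% of that stretch the path is not yet at its end: the energy there lies 21.7 kcal/mol above the minimum at the product end of the path. The step carries a reaction energy of 45.8 kcal/mol in electronic energy between the minima at the two ends of the path at B3LYP-D3(BJ)/def2-SVP in the gas phase.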